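Where between reactants and product does the saddle point of this step lie? The step as drawn: `[CH2:1]=[O+:3][O-:2].Fc1ccccc1CCCC[OH:8]>>Fc1ccccc1CCCC[O:8][CH2:1][O:3][OH:2]`. The step drawn here, read from left to right, is an addition of the O-H bond of a single water or alcohol molecule across a carbonyl oxide, computed in the gas phase. Partner A is `[CH2:1]=[O+:3][O-:2]`, which bears C1, O2 and O3, and partner B is `[OH:8]CCCCc1ccccc1F`, which bears O8 and H8.

Reading the drawing: in partner A, C1 is double-bonded to O3, O3 carries the formal positive charge and O2 the formal negative one. Partner B is a chain of four methylene groups with O8 and H8 at one end and a fluorine-bearing benzene ring at the other. Two bonds form, C1-O8 and O2-H8, and one breaks, O8-H8. C1-O3 drops to a single bond. Open questions: how long are these bonds at the saddle point, how far has each come, which partner gives electrons, and what does it cost to bend each partner into shape?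

A note for later: the bond orders are of Wiberg's kind, in the IAO basis and the charges are IAO charges, at B3LYP-D3(BJ)/def2-SVP. The optimised structure at the saddle point has lengths of 2.06 Å for C1-O8 and 1.57 Å for O2-H8 and 1.04 Å for O8-H8 at the transition state. Partner B enters with O8-H8 measuring 0.98 Å at the reactant end of the path. The product has C1-O8 measuring 1.39 Å at the product end of the path and O2-H8 measuring 0.97 Å.

Now the progress of each bond. C1-O8 stands at 29% of its change in bond order at the transition state, and O2-H8 stands at 14% of its change in bond order. O8-H8 stands at 14% of its change in bond order. For C1-O3 the calculation has a bond order of 1.47 for C1-O3. At the transition state, O2-H8 and O8-H8 are about equally far along, and along the path O2-H8 and O8-H8 change together. At the transition state, O8-H8 is less advanced than C1-O8. The path has a single stage. On the position of the saddle point, on average the three forming and breaking bonds stand at 19% of their change in bond order at the transition state, and the transition state is early.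

Which partner gives electrons? Partner B has given up 0.08 e of charge at the transition state, and partner A has taken up 0.08 e of charge at the transition state.

Now the energies: the level is ωB97M-V/def2-TZVP//B3LYP-D3(BJ)/def2-SVP in the gas phase, the energies are given in electronic energy and a barrier is counted from the complex of the two partners, unless something else is named. What does the bending cost? The electronic distortion energy of partner B at B3LYP-D3(BJ)/def2-SVP in the gas phase, 3.4 kcal/mol, is smaller than that of partner A, 10.9 kcal/mol. In the calculation the bent partners have an electronic interaction energy of -25.3 kcal/mol between the two distorted partners at the transition state at B3LYP-D3(BJ)/def2-SVP in the gas phase. How high is the step itself? It has a barrier of 2.7 kcal/mol at ωB97M-V/def2-TZVP//B3LYP-D3(BJ)/def2-SVP in the gas phase, in electronic energy, above the complex of the two partners. Where does it end? The path closes with a reaction energy of -45.4 kcal/mol at ωB97M-V/def2-TZVP//B3LYP-D3(BJ)/def2-SVP in the gas phase, in electronic energy, between the minima at the two ends of the path.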